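I start at the reactant end, with two separate molecules and every bond as drawn. The step is this: `Clc1ccc(/[CH:2]=[S+:3]/[O-:8])cc1.C[C:4]#[C:5]Br>>C[C:4]1=[C:5](Br)[O:8][S:3][C@@H:2]1c1ccc(Cl)cc1`. I read the left-hand molecule now. C2 carries one hydrogen and a benzene ring with chlorine opposite the point of attachment. C2 is double-bonded to S3. S3 carries a formal plus charge and is bonded to O8, which carries a formal minus charge. Next, the second molecule. C4 bears a methyl group, C5 bears bromine, and a triple bond joins them.

The step drawn here, read from left to right, is a 1,3-dipolar cycloaddition of a sulfine (a thiocarbonyl oxide) to an alkyne.

Now the right-hand side. C2 is bonded to C4, and O8 is bonded to C5. So a ring closes through C2, C4, C5, O8 and S3, and I count five atoms in it. Two bonds form: C2-C4 and O8-C5. No bond is drawn as breaking. C4-C5 is drawn triple on the left and double on the right. C2-S3 is drawn double on the left and single on the right, so it drops to a single bond. The formal charges on S3 and O8 are gone on the right. C4 keeps its methyl group, C5 keeps its bromine, and C2 keeps its ring. I will track those two pairs of atoms, C2 with C4 and O8 with C5, from here on.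

I fix my terms now. The level is B3LYP-D3(BJ)/def2-SVP in the gas phase and the energies are given in electronic energy, unless something else is named; a barrier is counted from the complex of the two partners. By bond order is meant the Wiberg bond order in the IAO basis, by charge the IAO charge.

I look at the distance from C2 to C4, and at the distance from O8 to C5. At 24% of the stretch of the path in which the bonds change the electronic energy at B3LYP-D3(BJ)/def2-SVP in the gas phase is 15.4 kcal/mol above the complex of the two partners, with C2-C4 at 2.45 Å (bond order 0.16), O8-C5 at 2.28 Å (0.16).

Where does the transition state lie? The transition state lies at 38% of the stretch of the path in which the bonds change.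

How high is that point? The climb to it comes out as a barrier in electronic energy above the complex of the two partners at B3LYP-D3(BJ)/def2-SVP in the gas phase that comes to 17.2 kcal/mol. Beside it stands a barrier in electronic energy above the complex of the two partners at ωB97M-V/def2-TZVP//B3LYP-D3(BJ)/def2-SVP in the gas phase that comes to 24.5 kcal/mol.

Which of C2-C4 and O8-C5 has come further at the transition state? At the transition state, C2-C4 and O8-C5 are about equally far along.

Do the two bonds change together or one after the other? Along the path C2-C4 and O8-C5 change together.

At what point is each bond half changed? C2-C4 is half changed at 52% of the stretch of the path in which the bonds change, and O8-C5 is half changed at 55% of that stretch.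

I move on along the path and look at C2 and C4 again, and at O8 and C5. At 76% of the stretch of the path in which the bonds change the electronic energy at B3LYP-D3(BJ)/def2-SVP in the gas phase is 10.7 kcal/mol below the complex of the two partners, with C2-C4 at 1.89 Å (bond order 0.77), O8-C5 at 1.65 Å (0.82).

At 76% of that stretch the path is not yet at its end: the energy there lies 47.4 kcal/mol above the minimum at the product end of the path. The calculation finds a -58.1 kcal/mol reaction energy in electronic energy between the minima at the two ends of the path at B3LYP-D3(BJ)/def2-SVP in the gas phase. A basis as small as def2-SVP describes oxidised sulfur poorly. With the geometries unchanged, a better level, ωB97M-V/def2-TZVP, gives this step a reaction energy of -51.6 kcal/mol.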